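Both reactants are drawn alike: `[CH2:4]=[CH:2][C@@H:1]([O:8][C:9](=[CH2:5])OC)C1CC1` and `[CH2:4]=[CH:2][C@H:1]([O:8][C:9](=[CH2:5])OC)C1CCC1`. C1 bears O8, a vinyl group made of C2 and C4, and a saturated ring. O8 is joined to C9, which carries a methoxy group and the methylene end C5. The one change is that ring: three-membered in the cyclopropyl member, four-membered in the cyclobutyl member. It stands directly on C1, the atom whose bond to O8 breaks, and none of its own atoms appears among the bonds that change.

The drawings also say what must happen. C5-C4 forms and O8-C1 breaks, while C9-O8 rises to a double bond and C1-C2 rises to a double bond. C5-C9 drops to a single bond, and C2-C4 drops to a single bond.

What should the ring do to the barrier? From these structures the forecaster reasoned that C1 would carry partial positive character at the transition state. It expected the bent bonds of a cyclopropyl ring to donate into that developing empty orbital. The forecaster thought a cyclobutyl ring would do this less effectively. A narrower cyclopropyl ring should also take less room in the boat. The forecaster concluded that both effects would give the cyclopropyl member the lower barrier; it guessed a size for the gap.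

Unless something else is named, an energy here is an electronic energy at ωB97M-V/def2-TZVP on geometries from B3LYP-D3(BJ)/def2-SVP in the gas phase, and a barrier is counted from the reactant at its lowest located minimum. The blind forecast that the cyclopropyl member would have the lower barrier holds: the barrier in electronic energy above the reactant at its lowest located minimum at ωB97M-V/def2-TZVP//B3LYP-D3(BJ)/def2-SVP in the gas phase for the cyclobutyl member, 26.0 kcal/mol, is higher than that for the cyclopropyl member, 24.9 kcal/mol.

The gap itself comes next. The barrier in electronic energy above the reactant at its lowest located minimum at ωB97M-V/def2-TZVP//B3LYP-D3(BJ)/def2-SVP in the gas phase of the cyclobutyl member lies 1.1 kcal/mol above that of the cyclopropyl member. The blind forecast of 1.5 kcal/mol for the gap by which the cyclopropyl member would lie below the other, both barriers taken in electronic energy above the reactant at its lowest located minimum at ωB97M-V/def2-TZVP//B3LYP-D3(BJ)/def2-SVP in the gas phase, came out 0.4 kcal/mol too large, which counts as a hit.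

What do the two transition states look like? In each member the reacting atoms form a ring of six atoms, a boat. For the progress of each bond, bond orders are Wiberg bond orders in the IAO basis, at B3LYP-D3(BJ)/def2-SVP.

The ring stands on C1. The bond to ask about is then O8-C1, the one that ends at that carbon. The cyclopropyl member shows lengths of 2.68 Å for C5-C4 and 1.90 Å for O8-C1 at the transition state of the cyclopropyl member, and the cyclobutyl member shows lengths of 2.63 Å for C5-C4 and 1.90 Å for O8-C1 at the transition state of the cyclobutyl member. The two members are about the same in the O8-C1 distance, the share of its change in bond order that C5-C4 has made and the share of its change in bond order that O8-C1 has made, all at the transition state.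

And the forming bond C5-C4, between the two methylene ends? C5-C4 at the transition state of the cyclopropyl member, 2.68 Å, is longer than that bond at the transition state of the cyclobutyl member, 2.63 Å.

Within each member, which bond has come further? At the transition state of the cyclopropyl member, O8-C1 is further along than C5-C4, and O8-C1 is further along than C5-C4 at the transition state of the cyclobutyl member. The transition state is early in both members.

Where does the step end? Each member arrives at an ester with a trans double bond: `COC(=O)CC/C=C/C1CC1` and `COC(=O)CC/C=C/C1CCC1`. The reaction energy in electronic energy between the separate, relaxed molecules of the two sides at ωB97M-V/def2-TZVP//B3LYP-D3(BJ)/def2-SVP in the gas phase for the cyclopropyl member, -36.8 kcal/mol, is lower than that for the cyclobutyl member, -35.4 kcal/mol.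

Last comes the method that supplied the geometries, with barriers of its own: the barrier in electronic energy above the reactant at its lowest located minimum at B3LYP-D3(BJ)/def2-SVP in the gas phase for the cyclopropyl member, 19.6 kcal/mol, is lower than that for the cyclobutyl member, 20.8 kcal/mol.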